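Which bonds, by their atom labels, have to be made and broken in `CC(C)Cc1cc[c:6](-[c:9]2[n:4][o:8][c:1](=O)[o:3]2)cn1>>CC(C)Cc1cc[c:6]([N:4]=[C:9]=[O:3])cn1.O=[C:1]=[O:8]`? As drawn, from left to right, this step is a loss of carbon dioxide from a dioxazolone to an isocyanate (the Lossen type).

C6-N4 forms, and C6-C9, N4-O8 and C1-O3 break. C9-O3 rises to a double bond. O8-C1 rises to a double bond as well.

What is the molecule on the left? It is a pyridine ring with two substituents: an isobutyl group on a ring carbon next to the ring nitrogen, and a dioxazolone para to that carbon. The dioxazolone is a five-membered ring of two oxygens, one nitrogen and two carbons. Its ring atoms run in the order C9, N4, O8, C1, O3, with O3 joined to C9.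

What stands at the reacting atoms? C6 is a carbon of the pyridine ring, with one ring carbon bearing hydrogen between it and the ring nitrogen, and it holds C9. C9 has a double bond to N4 and a single bond to O3. C1 has a double-bonded oxygen outside the ring, beside its single bonds to O8 and O3. None of these atoms bears hydrogen.

What stands on the right? There are two molecules. In the isocyanate, C6 holds N4, and N4, C9 and O3 form a chain of two double bonds. The second molecule is carbon dioxide, with C1 between O8 and the oxygen that lay outside the ring.

Both levels are run on one set of geometries, from B3LYP-D3(BJ)/def2-SVP; reaction energies are differences between the separate, relaxed molecules of the two sides; electronic energies in the gas phase are used throughout.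

This step's reaction energy is -40.9 kcal/mol at B3LYP-D3(BJ)/def2-SVP and -44.6 kcal/mol at B3LYP-D3(BJ)/def2-TZVP; the shift is -3.7 kcal/mol.

In this class, with 256 steps counted, the median shift is -3.9 kcal/mol and eight of ten fall between -4.5 kcal/mol and -3.5 kcal/mol; this step is among those counted and lies inside that span.

For a further step of this class, take 3.9 kcal/mol off its reaction energy at B3LYP-D3(BJ)/def2-SVP to estimate the one at B3LYP-D3(BJ)/def2-TZVP, usually to within 0.6 kcal/mol, as far as that span reaches from the median; what the margin covers is the shift's spread among the counted steps, not the error of either level.

For this step the rule yields -40.9 kcal/mol less 3.9 kcal/mol, that is -44.8 kcal/mol; at B3LYP-D3(BJ)/def2-TZVP the calculation gives -44.6 kcal/mol, 0.2 kcal/mol away, inside the margin.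

How often such an estimate holds was counted on some computed cases of the class; for further cases it may hold less often.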